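Question: which bonds have to be made and broken in `[F:2][C:6][F:5].CC(C)(c1ccc(F)cc1)[C:7]#[CH:1]>>CC(C)(c1ccc(F)cc1)[C:7]1=[CH:1][C@:6]1([F:2])[F:5]`, and what barrier does this step have?

The two bonds to be made are C6-C1 and C6-C7, and the bond to be reduced is C1-C7, which drops from a triple to a double bond. The step drawn here, read from left to right, is an addition of a singlet carbene to an alkyne (a cyclopropene forms).

The carbene `[F:2][C:6][F:5]` is a single carbon, C6, with two bonds, one to F2 and one to F5. It carries no hydrogen, and no atom in it has a formal charge. The alkyne `CC(C)(c1ccc(F)cc1)[C:7]#[CH:1]` ends in the triple bond between C1 and C7. C1 is the terminal carbon and carries one hydrogen. C7 is the internal carbon and carries no hydrogen; its remaining bond runs to a quaternary carbon. That quaternary carbon bears two methyl groups and a benzene ring, and the ring has a fluorine para to the point of attachment. No bond in this substituent changes in the step as drawn, and none of its atoms is labelled.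

Both new bonds end at C6, which links the two carbons of the alkyne to each other a second time. No bond breaks outright, and no hydrogen changes place. F2 and F5 stay on C6, and every atom of both reactants stands in the product. New in the product `CC(C)(c1ccc(F)cc1)[C:7]1=[CH:1][C@:6]1([F:2])[F:5]` is a three-membered ring of C1, C6 and C7, with the double bond between C1 and C7 inside it. C6 now bears F2, F5 and both ring carbons.

On geometries from B3LYP-D3(BJ)/def2-SVP throughout: electronic energies in the gas phase, with barriers from the separated molecules. This step's barrier is 5.7 kcal/mol at B3LYP-D3(BJ)/def2-SVP and 8.6 kcal/mol at B3LYP-D3(BJ)/def2-TZVP: it moves by +2.9 kcal/mol. Its class, 35 steps computed alike, has a median of +2.9 kcal/mol for that change, with eight of ten from +2.4 kcal/mol to +3.5 kcal/mol: this step lies inside that span. In eight of ten or more of these steps the class's median, added to the barrier at B3LYP-D3(BJ)/def2-SVP, gave the barrier at B3LYP-D3(BJ)/def2-TZVP to within 0.6 kcal/mol: on a next step of the class computed alike allow for that much. For this step the sum is 8.6 kcal/mol and the barrier at B3LYP-D3(BJ)/def2-TZVP 8.6 kcal/mol: 0.0 kcal/mol apart, within the allowance; without the median added the miss is 2.9 kcal/mol; this step is one of the 35 steps counted.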